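What can be read off the drawing before anyone computes anything? Take the ethoxy case as the model: `CC[C:5]#[N+:1][O-:4].CCO[C:2](C)=[CH2:8]>>CCO[C@:2]1(C)[C:5](CC)=[N:1][O:4][CH2:8]1`. The nitrile oxide `CC[C:5]#[N+:1][O-:4]` is the same in all seven members: its carbon C5 carries an ethyl group and is joined to N1, which carries O4. The alkene partner, here `[CH2:8]=[C:2](C)OCC`, has two ends. C8 is a bare methylene end. C2 carries a methyl group and the group that varies, and that group is the one thing that changes from member to member.

Which bonds have to change? Two bonds form, C5-C2 and O4-C8, while C2-C8 drops to a single bond and C5-N1 drops to a double bond. At the transition state the reacting atoms form a ring of five atoms. The product `CCO[C@@:2]1(C)[CH2:8][O:4][N:1]=[C:5]1CC` holds a five-membered ring of C5, N1, O4, C8 and C2. So every varied group sits directly on an atom that takes up a new bond.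

What differs, then, is the atom that each group puts on C2. In the ethoxy member it is oxygen, and in the acetamido member it is nitrogen, which also bears an acetyl group. In the methylthio and methylsulfonyl members it is sulfur, with two oxygens added in the second. In the cyclopropyl, formyl and trifluoromethyl members it is carbon: a ring carbon, a carbonyl carbon and a carbon with three fluorines.

Does the drawing alone give the height of a barrier? It gives at most an expectation. The forecaster reasoned that both strong donors and strong acceptors on the alkene should lower the barrier relative to a plain alkyl group. The forecaster thought that conjugating acceptors would be the most effective. The small formyl group should then give the lowest barrier. The methylthio and ethoxy groups were expected to act as strong donors, and the forecaster judged that softer sulfur would place methylthio slightly below ethoxy. The acetamido group should land in the middle, because the forecaster reasoned that the acetyl would pull the nitrogen lone pair away. The methylsulfonyl group would come next, since it should add size at C2 and, the forecaster mistakenly thought, withdraw only inductively, though it is in fact also a π acceptor. The forecaster expected the cyclopropyl and trifluoromethyl groups to sit highest, with trifluoromethyl at the top, mistaking it for the largest group at C2, though methylsulfonyl is larger.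

Before any value can be trusted, the convention has to be fixed: energies are given in electronic energy at ωB97M-V/def2-TZVP//B3LYP-D3(BJ)/def2-SVP in the gas phase and a barrier is counted from the complex of the two partners, unless something else is named. The blind forecast that the barriers would rise in the order the formyl member, the methylthio member, the ethoxy member, the acetamido member, the methylsulfonyl member, the cyclopropyl member and the trifluoromethyl member does not hold: in rising order of the barrier in electronic energy above the complex of the two partners at ωB97M-V/def2-TZVP//B3LYP-D3(BJ)/def2-SVP in the gas phase: the formyl member, 17.1 kcal/mol; the methylsulfonyl member, 18.4 kcal/mol; the trifluoromethyl member, 20.3 kcal/mol; the cyclopropyl member, 22.5 kcal/mol; the methylthio member, 23.6 kcal/mol; the ethoxy member, 24.7 kcal/mol; the acetamido member, 28.6 kcal/mol. The series covers a range of 11.5 kcal/mol between the lowest and the highest value of the barrier in electronic energy above the complex of the two partners at ωB97M-V/def2-TZVP//B3LYP-D3(BJ)/def2-SVP in the gas phase in the series. A sceptic wants a second reading of the same span, and the calculation also has a range of 11.1 kcal/mol between the lowest and the highest value of the barrier in electronic energy above the complex of the two partners at B3LYP-D3(BJ)/def2-SVP in the gas phase in the series.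

What might go along with that span? The first candidate is the reaction energy, the gap between the two ends of the path. The calculation has a reaction energy for the formyl member of -36.1 kcal/mol in electronic energy between the minima at the two ends of the path at ωB97M-V/def2-TZVP//B3LYP-D3(BJ)/def2-SVP in the gas phase. Beside it stands a reaction energy for the acetamido member of -33.5 kcal/mol in electronic energy between the minima at the two ends of the path at ωB97M-V/def2-TZVP//B3LYP-D3(BJ)/def2-SVP in the gas phase. The third case to hold up is a reaction energy for the cyclopropyl member of -41.4 kcal/mol in electronic energy between the minima at the two ends of the path at ωB97M-V/def2-TZVP//B3LYP-D3(BJ)/def2-SVP in the gas phase. Does the reaction energy go along with the barrier here?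

Among the seven members, in nine of the seventeen pairs that differ in both, the lower barrier in electronic energy above the complex of the two partners at ωB97M-V/def2-TZVP//B3LYP-D3(BJ)/def2-SVP in the gas phase goes with the lower reaction energy between the minima at the two ends of the path, in the other eight with the higher: the two do not go one way together; in four further pairs the barrier differs though the reaction energy does not.

The next quantities belong to the atoms and bonds at the saddle point. They need a definition: charges are IAO charges and bond orders are Wiberg bond orders in the IAO basis, at B3LYP-D3(BJ)/def2-SVP. How far have the two new bonds come there? The transition state is early in all seven members. C5-C2 stands at 28% of its change in bond order at the transition state of the formyl member, and O4-C8 stands at 34% of its change in bond order. C5-C2 stands at 36% of its change in bond order at the transition state of the ethoxy member, and O4-C8 stands at 29% of its change in bond order. Two members need a word of their own. C5-C2 stands at 30% of its change in bond order at the transition state of the trifluoromethyl member, and O4-C8 stands at 30% of its change in bond order. At the transition state of the trifluoromethyl member, C5-C2 and O4-C8 are about equally far along. C5-C2 stands at 31% of its change in bond order at the transition state of the methylsulfonyl member, and O4-C8 stands at 33% of its change in bond order. O4-C8 and C5-C2 are about equally far along at the transition state of the methylsulfonyl member.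

Does the varied group leave a mark on the atom that carries it? C2 is the place to look. The members with sulfur on C2 show a charge of -0.25 e on C2 at the transition state of the methylsulfonyl member and a charge of -0.10 e on C2 at the transition state of the methylthio member. The members with carbon there show a charge of -0.06 e on C2 at the transition state of the formyl member, a charge of 0.00 e on C2 at the transition state of the cyclopropyl member and a charge of -0.08 e on C2 at the transition state of the trifluoromethyl member. With oxygen and nitrogen on C2 the values are a charge of 0.19 e on C2 at the transition state of the ethoxy member and a charge of 0.08 e on C2 at the transition state of the acetamido member. Does the charge on C2 at the transition state go along with the barrier here?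

Among the seven members, in fifteen of the nineteen pairs that differ in both, the lower barrier in electronic energy above the complex of the two partners at ωB97M-V/def2-TZVP//B3LYP-D3(BJ)/def2-SVP in the gas phase goes with the more negative charge on C2 at the transition state, in the other four with the more positive; in two further pairs the barrier differs though that charge does not.

Now C8, the methylene end of the alkene. With sulfur on C2 this atom shows a charge of -0.23 e on C8 at the transition state of the methylsulfonyl member and a charge of -0.26 e on C8 at the transition state of the methylthio member. With carbon on C2 it shows a charge of -0.21 e on C8 at the transition state of the formyl member, a charge of -0.26 e on C8 at the transition state of the cyclopropyl member and a charge of -0.23 e on C8 at the transition state of the trifluoromethyl member. With oxygen and nitrogen on C2 it shows a charge of -0.31 e on C8 at the transition state of the ethoxy member and a charge of -0.26 e on C8 at the transition state of the acetamido member. Does the charge on C8 at the transition state go along with the barrier here?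

Among the seven members, in fourteen of the fifteen pairs that differ in both, the lower barrier in electronic energy above the complex of the two partners at ωB97M-V/def2-TZVP//B3LYP-D3(BJ)/def2-SVP in the gas phase goes with the less negative charge on C8 at the transition state, in the other one with the more negative; in six further pairs the barrier differs though that charge does not.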